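What exactly changes between the two sides of this step, atom by atom?

The groups at the reacting atoms can be read straight off the drawing: `CC(=O)OC[CH2:4][C:1](=O)[CH:7]=[N+:9]=[N-:6]>>CC(=O)OC[CH2:4][CH:7]=[C:1]=O.[N:9]#[N:6]`. The step drawn here, read from left to right, is a Wolff rearrangement. On the left stands one molecule, `CC(=O)OC[CH2:4][C:1](=O)[CH:7]=[N+:9]=[N-:6]`. C1 is a carbonyl carbon with two carbon neighbours. One of them is C7, which carries one hydrogen and the diazo group: C7 is double-bonded to N9, which bears the formal plus charge, and N9 is double-bonded to N6, which bears the formal minus charge. The other neighbour is C4, a methylene carbon. Beyond C4 stands a further methylene carbon, bonded to the oxygen of an acetate ester group. On the right stand two molecules, the ketene `CC(=O)OC[CH2:4][CH:7]=[C:1]=O` and dinitrogen `[N:9]#[N:6]`. C4-C7 is the new bond, while C4-C1 and C7-N9 are gone. C4 passes from C1 to C7, taking its chain with it. C1-C7 rises to a double bond, and C1 now has two double bonds, one to C7 and one to its oxygen. N9-N6 rises to a triple bond, and the two formal charges are gone.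

A reaction energy is the difference between the separate, relaxed molecules of the two sides; the energies are electronic, in the gas phase; only the level of the energy changes: the geometries are those of B3LYP-D3(BJ)/def2-SVP. The reaction energy of this step is -22.2 kcal/mol at B3LYP-D3(BJ)/def2-SVP, -27.6 kcal/mol at B3LYP-D3(BJ)/def2-TZVP; the shift is -5.4 kcal/mol. Within the class, over 110 counted steps, the shift has its median at -5.9 kcal/mol; -6.4 kcal/mol to -5.3 kcal/mol holds eight of ten; among those counted, this step lies inside that span. As to a further step of the class, the estimate of the reaction energy at B3LYP-D3(BJ)/def2-TZVP is the value at B3LYP-D3(BJ)/def2-SVP less 5.9 kcal/mol, give or take 0.6 kcal/mol, as far as that span reaches from the median; the margin tells how well the one level can stand in for the other in this class, not how accurate either is. Worked on this step, -22.2 kcal/mol less 5.9 kcal/mol makes -28.1 kcal/mol; the value computed at B3LYP-D3(BJ)/def2-TZVP is -27.6 kcal/mol, a gap of 0.5 kcal/mol, inside the margin.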